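`O=[S@:8]1[O:2][CH2:4][CH:3]=[CH:6][C@@H:5]1c1ccccc1Cl>>O=[S:8]=[O:2].Clc1ccccc1/[CH:5]=[CH:6]/[CH:3]=[CH2:4]`

`COC[C@@H:5]1[CH:6]=[CH:3][CH2:4][O:2][S@:8]1=O>>COC/[CH:5]=[CH:6]/[CH:3]=[CH2:4].O=[S:8]=[O:2]`

Taken from left to right as drawn, the one reaction is a retro-hetero-Diels-Alder loss of sulfur dioxide from a sultine to a diene and so is the other.

Both the 2-chlorophenyl member and the methoxymethyl member have the same six-membered ring on the left-hand side: S8, O2, C4, C3, C6 and C5 are joined in that sequence and C5 is bonded to S8, with a double bond between C3 and C6 and one further oxygen doubly bonded to S8. On the right-hand side each reaction has two separate molecules, sulfur dioxide and an open-chain diene. Sulfur dioxide holds S8 and O2; the diene holds the chain C5, C6, C3, C4. Two bonds of the ring are gone: C5-S8 breaks and C4-O2 breaks. The right-hand side has three double bonds that the left-hand side lacks: C5-C6 rises to a double bond, C3-C4 rises to a double bond, and O2-S8 rises to a double bond. C6-C3 drops to a single bond. The one group that is changed stands on C5: the 2-chlorophenyl group in the 2-chlorophenyl member, the methoxymethyl group in the methoxymethyl member. On the left-hand side this group sits on an atom whose bonds change, the ring carbon bonded to S8 and C6; on the right-hand side it sits on C5 again, an end of the diene.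

The same structures, those optimised in the gas phase, are used in both media; the level B3LYP-D3(BJ)/def2-SVP and electronic energy are common to the four reaction energies; both reaction energies are defined alike: the difference between the separate, relaxed molecules of the two sides, with the left-hand side subtracted; two reaction energies within 1.0 kcal/mol of each other are too close to call; otherwise the more negative one is named as the lower. Taken in the gas phase, the reaction energy is 12.9 kcal/mol in the 2-chlorophenyl member's case and 15.2 kcal/mol in the methoxymethyl member's; the 2-chlorophenyl member's reaction energy is the lower of the two, by 2.3 kcal/mol. The 2-chlorophenyl member has a reaction energy of 12.7 kcal/mol in a conductor-like polarizable continuum model of toluene, the methoxymethyl member one of 15.3 kcal/mol, so that the 2-chlorophenyl member lies 2.6 kcal/mol lower. Run the methoxymethyl member's reaction forwards and the 2-chlorophenyl member's backwards, on paper: the energy of that exchange is the methoxymethyl member's reaction energy less the 2-chlorophenyl member's. On going from the gas phase to the conductor-like model of toluene the reaction energy of the 2-chlorophenyl member shifts by -0.2 kcal/mol, the one of the methoxymethyl member by +0.1 kcal/mol; the difference was +2.3 kcal/mol and becomes +2.6 kcal/mol: a change of 0.3 kcal/mol. For 240 pairs from 221 reactions of the class, this change of medium shifts a reaction energy by 0.3 kcal/mol and the difference within a pair by 0.2 kcal/mol, median sizes; in eight pairs out of ten the difference changes by at most 0.4 kcal/mol; of 132 pairs with a lower member in the gas phase, that member is still the lower in the conductor-like model of toluene in 125, the other one in none, and the call is too close in 7; that count includes this pair. On a further pair from this class, take the difference in the conductor-like model of toluene to be its value in the gas phase: within 0.4 kcal/mol of that value eight times out of ten; the ranking is kept in 125 of 132 ranked pairs; one reaction energy alone shifts by 0.3 kcal/mol in the median, more than the 0.2 kcal/mol of a difference but short of double; the 0.4 kcal/mol reflects how the differences scatter, not how accurate the continuum model is. This pair's own difference changes by 0.3 kcal/mol between the two settings, within the rule's 0.4 kcal/mol; in the gas phase as in the conductor-like model of toluene, the lower reaction energy belongs to the 2-chlorophenyl member.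

How often such an estimate holds was counted on some computed cases of the class; for further cases it may hold less often.

A basis as small as def2-SVP describes oxidised sulfur poorly. The gas-phase reaction energies are better taken from ωB97M-V/def2-TZVP, which on the same geometries gives +7.5 kcal/mol for the 2-chlorophenyl member and +8.7 kcal/mol for the methoxymethyl member.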